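`[N-:7]=[N+:2]=[O:8].CC(=O)[C:5]1=[CH:3]CCCC1`

What happens to the barrier of this ring closure when the acetyl group on C5 is swapped for a methoxy group?

Let us begin with the drawings. The acetyl member is `[N-:7]=[N+:2]=[O:8].CC(=O)[C:5]1=[CH:3]CCCC1>>CC(=O)[C@:5]12CCCC[C@H:3]1[N:7]=[N:2][O:8]2`, and the methoxy member is `[N-:7]=[N+:2]=[O:8].CO[C:5]1=[CH:3]CCCC1>>CO[C@:5]12CCCC[C@H:3]1[N:7]=[N:2][O:8]2`. In both, the partner `[N-:7]=[N+:2]=[O:8]` adds across the double bond between C5 and C3 of a six-membered carbon ring. The varied group sits directly on C5, an atom that gains a bond, and its neighbour C3 bears a hydrogen. O8-C5 forms, N7-C3 forms, and C5-C3 and N2-O8 each drop to a single bond. A new ring of five atoms results, fused to the old one.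

From these structures the forecaster reasoned that the reaction would run on donation from the filled pi orbital of the ring double bond into the empty orbital of the three-atom partner. It reasoned that the lone pair of the methoxy oxygen would raise that filled orbital and gather density on C3, where N7 arrives. The forecaster thought that the acetyl carbonyl would pull density out of the double bond and leave the polarity of the two partners mismatched. The forecaster expected the methoxy member to have the lower barrier and expected a clear gap between the two members.

Unless something else is named, an energy here is an electronic energy at ωB97M-V/def2-TZVP on geometries from B3LYP-D3(BJ)/def2-SVP in the gas phase, and a barrier is counted from the separated molecules. Taking the order of the two members, the blind forecast that the methoxy member would have the lower barrier holds: the barrier in electronic energy above the separated molecules at ωB97M-V/def2-TZVP//B3LYP-D3(BJ)/def2-SVP in the gas phase for the methoxy member, 29.0 kcal/mol, is lower than that for the acetyl member, 30.8 kcal/mol. The blind forecast of 4.0 kcal/mol for the gap by which the methoxy member would lie below the other, both barriers taken in electronic energy above the separated molecules at ωB97M-V/def2-TZVP//B3LYP-D3(BJ)/def2-SVP in the gas phase, came out 2.2 kcal/mol too large. Set side by side, the barrier in electronic energy above the separated molecules at ωB97M-V/def2-TZVP//B3LYP-D3(BJ)/def2-SVP in the gas phase of the acetyl member lies 1.8 kcal/mol above that of the methoxy member. For comparison, the barrier in electronic energy above the separated molecules at B3LYP-D3(BJ)/def2-SVP in the gas phase for the acetyl member, 25.2 kcal/mol, is higher than that for the methoxy member, 22.9 kcal/mol.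

Now let us look at each transition state in turn. The varied group stands on C5, and the bond to ask about now is O8-C5. O8-C5 at the transition state of the methoxy member, 2.24 Å, is longer than that bond at the transition state of the acetyl member, 2.14 Å. Then comes the other new bond, N7-C3: N7-C3 at the transition state of the methoxy member, 1.98 Å, is longer than that bond at the transition state of the acetyl member, 1.92 Å.

Lengths are one measure, and bond orders are another. Here, bond orders are Wiberg bond orders in the IAO basis, at B3LYP-D3(BJ)/def2-SVP. How far have the two new bonds come? On average the two forming bonds stand at 36% of their change in bond order at the transition state of the methoxy member, and on average the two forming bonds stand at 41% of their change in bond order at the transition state of the acetyl member. Within each member, at the transition state of the methoxy member, O8-C5 is less advanced than N7-C3, and at the transition state of the acetyl member, N7-C3 is further along than O8-C5. How evenly do the two bonds change? The synchronicity at the transition state of the methoxy member, 0.68, is smaller than that at the transition state of the acetyl member, 0.76. As for the place of each saddle point along the path, the transition state of the methoxy member is early, and the transition state of the acetyl member is central.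

And where does the step end? The reaction energy in electronic energy between the separate, relaxed molecules of the two sides at ωB97M-V/def2-TZVP//B3LYP-D3(BJ)/def2-SVP in the gas phase for the methoxy member, -15.2 kcal/mol, is lower than that for the acetyl member, -9.7 kcal/mol.

Does the O8-C5 distance at the transition state go along with the barrier in this pair?

In this pair the lower barrier in electronic energy above the separated molecules at ωB97M-V/def2-TZVP//B3LYP-D3(BJ)/def2-SVP in the gas phase goes with the longer O8-C5 distance at the transition state.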